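Which bonds have to be made and which broken in `Cl[C:4]#[N+:9][O-:8].CC(C)(C)[C:1](c1ncco1)=[S:3]>>CC(C)(C)[C@:1]1(c2ncco2)[O:8][N:9]=[C:4](Cl)[S:3]1`?

The step drawn here, read from left to right, is a 1,3-dipolar cycloaddition of a nitrile oxide to a thiocarbonyl group.

Two bonds form. C4-S3 is a new bond from the carbon of the nitrile oxide to the sulfur of the thiocarbonyl group, and O8-C1 is a new bond from the oxygen of the nitrile oxide to the thiocarbonyl carbon.

What is lost on the way to the right-hand side? No pair of atoms joined on the left comes apart entirely. S3-C1, a double bond on the left, drops to a single bond. C4-N9, drawn triple on the left, is drawn double on the right.

What are the two molecules on the left? One is a nitrile oxide whose chain runs from chlorine through C4 and N9 to O8, with a formal positive charge on N9 and a formal negative charge on O8. The other is a thioketone whose C1 carries a tert-butyl group and an oxazole ring, attached through the ring carbon that stands between the ring's nitrogen and oxygen.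

What stands on the right? A single molecule with a new five-membered ring, which runs from C1 through O8, N9, C4 and S3 and closes at C1. The formal charges of N9 and O8 are absent from it. C1 is a stereocentre in this product, drawn as one configuration.

Throughout this class two molecules become one; a single level serves throughout, B3LYP-D3(BJ)/def2-SVP in the gas phase, for geometries and harmonic frequencies too; both reaction energies are differences between the separate, relaxed molecules of the two sides, product side less reactant side. A correction of +2.5 kcal/mol leads from this step's reaction energy of -45.6 kcal/mol in electronic energy to -43.1 kcal/mol with zero-point energy. Zero-point energy is what vibrations hold even at absolute zero; where two molecules join, part of their translation and rotation turns into new vibrations, which add to the product side's zero-point energy. Over all 22,029 computed steps in which two molecules become one, whatever their class, none larger than 28 non-hydrogen atoms, the corrections have their median at +4.5 kcal/mol; +3.4 kcal/mol to +5.6 kcal/mol holds four in five; for a similar step of a class not counted here: add 4.5 kcal/mol to its electronic reaction energy; margin 1.1 kcal/mol. That count is mostly of cycloadditions, though, and a whole class of any kind can lie outside its margin. Among 71 counted steps of this class the median correction is +3.1 kcal/mol; +2.5 kcal/mol to +4.1 kcal/mol holds four in five; this step's own correction lies at the lower end of that range. With the class known, add 3.1 kcal/mol to a further step's electronic reaction energy to get the one with zero-point energy, with a margin of 1.0 kcal/mol, as far as that range reaches from the median; the margins told here describe the correction's spread, not the reaction energy's accuracy. For this step the count of molecules alone leads to -41.1 kcal/mol, the calculation to -43.1 kcal/mol: a gap of 2.0 kcal/mol, outside the count's margin of 1.1 kcal/mol. The class's rule on this step: -45.6 kcal/mol plus 3.1 kcal/mol gives -42.5 kcal/mol, 0.6 kcal/mol from the computed -43.1 kcal/mol, inside the class's margin of 1.0 kcal/mol; the nearer estimate is the class's. With the geometries unchanged, a better level, ωB97M-V/def2-TZVP, gives this step an electronic reaction energy of -54.8 kcal/mol.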